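How high is the barrier in `CN(C)C(=O)c1cc[n:6]cc1.CO[CH2:5][Br:4]>>CO[CH2:5][n+:6]1ccc(C(=O)N(C)C)cc1.[Br-:4]`, and what does its transition state look like?

Looking only at the structures, the forecaster reasoned that the ring nitrogen N6 would attack the methylene carbon C5 as a neutral nucleophile from the side opposite bromine. It reasoned that a cation and a bromide anion would appear along the way and that a polar medium should pull the barrier down. The forecaster expected the oxygen lone pair of the methoxy group to donate into C5 as bromide left. To the forecaster that meant a cation-like transition state in which the bond to bromine could stretch while the new bond would still be long. The dimethylamide group on the ring was thought to make the lone pair on N6 less available, which should raise the barrier somewhat. From these effects the forecaster inferred a figure for the barrier, and it guessed a length for each of the two changing bonds. It judged that the new bond would be far from formed and the bond to bromine only moderately stretched, so the transition state should be early.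

That was the reasoning from the drawings alone. Let us now go through the step one thing at a time.

As drawn, from left to right, this step is a Menshutkin-type alkylation of an azine at nitrogen by an alkyl halide.

Partner A is `CN(C)C(=O)c1cc[n:6]cc1`, which bears N6, and partner B is `CO[CH2:5][Br:4]`, which bears Br4 and C5. Partner A carries the dimethylamide group on the ring carbon opposite N6. In partner B, C5 holds the methoxy oxygen and Br4. In the drawn product N6 bears the positive charge, and Br4 stands alone as bromide. Two things must happen: N6-C5 forms and C5-Br4 breaks.

Start with the shape of the path: the path has a single stage. The saddle point on it has a single imaginary frequency of 198i cm-1. N6-C5 makes up 48% of the stretching of the two forming and breaking bonds in the imaginary mode, and C5-Br4 makes up 52% of the stretching of the two forming and breaking bonds in the imaginary mode.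

Take the bond that must break. Partner B has a C5-Br4 distance of 2.08 Å at the reactant end of the path. The saddle point has a C5-Br4 distance of 2.59 Å at the transition state. The forecast of 2.52 Å for C5-Br4 is 0.07 Å shorter than the calculated value and counts as a hit.

Turn to the bond that must form. The product has an N6-C5 distance of 1.50 Å at the product end of the path, and the saddle point has an N6-C5 distance of 2.47 Å at the transition state. The forecast of 2.25 Å for N6-C5 is 0.22 Å shorter than the calculated value. The three reacting atoms make an angle N6-C5-Br4 of 160° at the transition state.

How far have the two bonds come? Here bond orders are Wiberg bond orders in the IAO basis and charges are IAO charges, at B3LYP-D3(BJ)/ma-def2-SVP (with p functions on hydrogen). The optimised saddle point has an N6-C5 bond order of 0.14 at the transition state beside a C5-Br4 bond order of 0.38. N6-C5 has covered 15% of the way to its product bond order, and C5-Br4 has covered 55% of the way to its product bond order. On average the two forming and breaking bonds stand at 35% of their change in bond order. At the transition state, C5-Br4 is further along than N6-C5. The blind forecast that the transition state would be early holds: this is an early transition state.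

What about the charges? The ring nitrogen begins with a charge of -0.31 e on N6 at the reactant end of the path, and the saddle point carries a charge of -0.25 e on N6 at the transition state. The leaving atom begins with a charge of -0.25 e on Br4 at the reactant end of the path, and the saddle point carries a charge of -0.70 e on Br4 at the transition state. Counted by whole molecules, partner A has given up 0.12 e of charge at the transition state, and partner B has taken up 0.12 e of charge at the transition state.

That leaves the height of the step, which is what you asked about. For the energies, energies are given in free energy (low modes after Grimme, 1 atm) at ωB97M-V/def2-TZVP//B3LYP-D3(BJ)/ma-def2-SVP (with p functions on hydrogen) in a conductor-like polarizable continuum model of acetonitrile, unless something else is named, and a barrier is counted from the separated molecules; the geometries were optimised in that medium too. The step as a whole comes to a -7.7 kcal/mol reaction energy in free energy (low modes after Grimme, 1 atm) between the separate, relaxed molecules of the two sides at ωB97M-V/def2-TZVP//B3LYP-D3(BJ)/ma-def2-SVP (with p functions on hydrogen) in a conductor-like polarizable continuum model of acetonitrile.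

Next, the medium. Going from the gas phase to a conductor-like polarizable continuum model of dichloromethane at B3LYP-D3(BJ)/ma-def2-SVP (with p functions on hydrogen), both on the geometries optimised in a conductor-like polarizable continuum model of acetonitrile, in electronic energy, lowers the barrier, counted from the separated molecules, by 6.6 kcal/mol. Going from the gas phase to a conductor-like polarizable continuum model of water at B3LYP-D3(BJ)/ma-def2-SVP (with p functions on hydrogen), both on the geometries optimised in a conductor-like polarizable continuum model of acetonitrile, in electronic energy, lowers the barrier, counted from the separated molecules, by 7.7 kcal/mol. Going from the gas phase to a conductor-like polarizable continuum model of acetonitrile at B3LYP-D3(BJ)/ma-def2-SVP (with p functions on hydrogen), both on the geometries optimised in a conductor-like polarizable continuum model of acetonitrile, in electronic energy, lowers the barrier, counted from the separated molecules, by 7.5 kcal/mol.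

Finally, the barrier itself across the functionals. With the saddle point and the minima on both sides kept as optimised at B3LYP-D3(BJ)/ma-def2-SVP (with p functions on hydrogen), the barrier in free energy (low modes after Grimme, 1 atm) above the separated molecules in a conductor-like polarizable continuum model of acetonitrile comes to 14.0 kcal/mol at B3LYP-D3(BJ)/ma-def2-SVP (with p functions on hydrogen), 18.3 kcal/mol at M06-2X/def2-TZVP, 17.6 kcal/mol at PBE0-D3(BJ)/def2-TZVP, 17.7 kcal/mol at ωB97X-D/def2-TZVP and 17.6 kcal/mol at ωB97M-V/def2-TZVP. The blind forecast of 14.0 kcal/mol for the barrier in free energy (low modes after Grimme, 1 atm) above the separated molecules at ωB97M-V/def2-TZVP//B3LYP-D3(BJ)/ma-def2-SVP (with p functions on hydrogen) in a conductor-like polarizable continuum model of acetonitrile lies 3.6 kcal/mol under the calculated value.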